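The bonds to make and break carry their atom labels in the drawn reaction, `C=[C:9](C)[N:1](C)[CH2:7][NH2:4]>>C[N:1]=[CH2:7].C=[C:9](C)[NH2:4]`. This step is classed by the bonds that change in it: a carbon-nitrogen bond forms, two carbon-nitrogen bonds break and a carbon-nitrogen single bond becomes a double bond; the other members are steps that start from one molecule, taken from a public data set and computed anew, that share this pattern. The sorting looks at the changing bonds and at which of them share an atom, at nothing beyond in the molecule; the members hold up to 10 non-hydrogen atoms. The reactant, `C=[C:9](C)[N:1](C)[CH2:7][NH2:4]`, is an open chain, with no ring as drawn, and it holds two nitrogen atoms joined through one carbon. N1 is an amine nitrogen with three carbon neighbours: a methyl group, C7 and C9. C7 is a methylene carbon, and it links N1 to N4. N4 is a primary amino nitrogen, bearing two hydrogens besides C7. C9 is an alkene carbon: besides N1 it carries a methyl group and a double bond to a terminal methylene carbon. No atom carries a formal charge on either side of the reaction. C9-N4 forms. N1-C9 breaks, C7-N4 breaks, and C7-N1 rises to a double bond. At the saddle point N1, C7, N4 and C9 stand in a ring of four atoms. One molecule gives two. The imine `[CH2:7]=[N:1]C` is new, with N1 now bearing a methyl group and a double bond to C7. In the enamine `C=[C:9](C)[NH2:4]`, C9 now bears N4 as an amino group. Both barriers are electronic energies in the gas phase, counted from the minimum at the reactant end of the path, on geometries from B3LYP-D3(BJ)/def2-SVP. This step's barrier is 71.7 kcal/mol at B3LYP/def2-SVP and 71.3 kcal/mol at B3LYP-D3(BJ)/def2-SVP: it moves by -0.4 kcal/mol. The class's own record, 162 steps computed alike: a median move of -0.7 kcal/mol, eight of ten from -1.6 kcal/mol to +0.2 kcal/mol: this step lies inside that span. The class's median move, -0.7 kcal/mol, is smaller than the allowance: on a next step of this class computed alike it is the allowance that counts: 0.9 kcal/mol around the barrier at B3LYP/def2-SVP with the median added, as in eight of ten or more of these steps. If nothing is added, this step's barrier at B3LYP/def2-SVP is 0.4 kcal/mol off the one at B3LYP-D3(BJ)/def2-SVP; adding the median gives 71.0 kcal/mol and leaves 0.3 kcal/mol: within the allowance. This step is itself among the 162 steps counted.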